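Notes to self. In `COC[C@H:5]([CH:7]=[CH2:6])[S:4][C:8]#[N:1]`, C5 is the stereogenic carbon: it carries a methoxymethyl group, one hydrogen, S4 and the vinyl group made of C7 and C6. S4 bears the cyano group, with C8 triple-bonded to N1. C7 has one hydrogen, and C6 is the methylene end of the vinyl group. The molecule is an open chain with N1 at one end of the reacting atoms and C6 at the other. In one step, N1-C6 forms and S4-C5 breaks, and N1, C8, S4, C5, C7 and C6 make up a ring of six atoms at the transition state. In the same step, C8-S4 rises to a double bond, N1-C8 drops to a double bond, C5-C7 rises to a double bond and C7-C6 drops to a single bond. The product is `COC/[CH:5]=[CH:7]/[CH2:6][N:1]=[C:8]=[S:4]`, with an isothiocyanate group on C6 and the C5-C7 double bond drawn (E).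

35 reactions that we have computed ourselves make up a card (the numbers of one class's reactions, counted together) of this reaction's class: each is, as drawn, a [3,3]-sigmatropic rearrangement of an allylic cyanate or thiocyanate to an isocyanate or isothiocyanate; all of them start from an allyl thiocyanate; the card takes, of each reaction, the path that forms the new stereogenic double bond in the (E) form. All energies here are electronic, at ωB97M-V/def2-TZVP//B3LYP-D3(BJ)/def2-SVP in the gas phase, and a barrier is measured from the minimum at the reactant end of the path. Half of the card's barriers lie under 22.8 kcal/mol, half over it; the middle eight tenths reach from 22.5 kcal/mol to 25.4 kcal/mol. On its own members, one left out at a time, the card's estimate errs by 1.0 kcal/mol on the mean and stays within two kcal/mol for 74% of them. Left out in its turn, this reaction is given 22.8 kcal/mol. This reaction's own calculation finds a barrier of 27.7 kcal/mol. This reaction's barrier falls over the upper end of the span of eight of ten of the card's barriers. Estimate and calculation lie 4.9 kcal/mol apart, the estimate too low; on the mean the card errs by 1.0 kcal/mol, so this miss is the larger. At the saddle point, N1-C6 spans 2.16 Å to 2.25 Å over the card's middle eight tenths, is estimated at 2.24 Å and calculated at 2.18 Å; S4-C5 spans 2.60 Å to 2.69 Å over the card's middle eight tenths, is estimated at 2.65 Å and calculated at 2.65 Å.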